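`N#CC[C:3](CC#N)=[O+:7][O-:1].C[OH:5]>>C[O:5][C:3](CC#N)(CC#N)[O:7][OH:1]`

`N#CC[C:3](CC#N)=[O+:7][O-:1].[OH2:5]>>N#CC[C:3](CC#N)([O:7][OH:1])[OH:5]`

The two reactions shown share their class: either one, taken from left to right as drawn, is an addition of the O-H bond of a single water or alcohol molecule across a carbonyl oxide, computed in the gas phase.

The methyl member carries a methyl group on O5 where the hydrogen member carries a second hydrogen atom beside H5; this is the single change between the two reactions. The left-hand side of each reaction holds two separate molecules. One of them, identical in both members, is the carbonyl oxide: C3 bears two cyanomethyl groups and a double bond to O7, with a formal positive charge on O7 and a formal negative charge on the terminal O1. The other is methanol in the methyl member and water in the hydrogen member, with H5 bonded to O5. The right-hand side of each reaction holds one neutral molecule. Two bonds are new there, C3-O5 and O1-H5. The O5-H5 bond is gone, and C3-O7 drops to a single bond. The varied group stands directly on O5, an atom whose bonds change, on both sides. On the left-hand side its neighbour on O5 is H5; on the right-hand side its neighbour on O5 is C3, so the group stands one atom away from C3.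

The same structures, those optimised at B3LYP-D3(BJ)/def2-SVP, are used at both levels; two reaction energies within 1.0 kcal/mol of each other are too close to call; otherwise the more negative one is named as the lower; a reaction energy is, for both members, the difference between the separate, relaxed molecules of the two sides, left-hand side subtracted from right-hand side; the reaction energies compared are electronic ones, for the gas phase. At B3LYP-D3(BJ)/def2-SVP the reaction energy of the methyl member is -52.3 kcal/mol and that of the hydrogen member -52.4 kcal/mol; neither is named as the lower, since 0.1 kcal/mol is too close to call. At ωB97M-V/def2-TZVP the methyl member shows a reaction energy of -53.6 kcal/mol, the hydrogen member one of -52.0 kcal/mol, so that the methyl member lies 1.6 kcal/mol lower. Run the hydrogen member's reaction forwards and the methyl member's backwards, on paper: the energy of that exchange is the hydrogen member's reaction energy less the methyl member's. On going from B3LYP-D3(BJ)/def2-SVP to ωB97M-V/def2-TZVP the reaction energy of the methyl member shifts by -1.3 kcal/mol, the one of the hydrogen member by +0.4 kcal/mol; with its sign, the difference is -0.1 kcal/mol before and +1.6 kcal/mol after the change, 1.7 kcal/mol apart. In this class, where 156 pairs of 119 reactions are counted, one reaction energy shifts by 1.4 kcal/mol and a pair's difference by 1.1 kcal/mol (median sizes); in eight pairs out of ten the difference changes by 1.8 kcal/mol at most; a lower member can be named at B3LYP-D3(BJ)/def2-SVP in 99 pairs: at ωB97M-V/def2-TZVP the same member is lower in 85, the other in 1, and the call is too close in 13; the pairs counted for the class include this pair. In the case of one more pair from this class, the difference at ωB97M-V/def2-TZVP can be put equal to the one at B3LYP-D3(BJ)/def2-SVP, a rule that is off by 1.8 kcal/mol or less eight times out of ten; the ranking is kept in 85 of 99 ranked pairs; single reaction energies are shifted more, but less than twice as much: 1.4 kcal/mol against 1.1 kcal/mol in the median; what is measured is the change of level, not the error of either level. In this pair the difference changes by 1.7 kcal/mol, within the rule's 1.8 kcal/mol; and a ranking is possible at ωB97M-V/def2-TZVP (the methyl member lower) but not at B3LYP-D3(BJ)/def2-SVP.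

How often such an estimate holds was counted on some computed cases of the class; for further cases it may hold less often.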